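How high is the barrier for this ring to lose sulfur dioxide, and which of its numbers should I quote?

Begin with the drawing: `O=[S@:3]1[O:7][CH2:5][CH:1]=[CH:2][C@@H:6]1c1ccc(Br)cc1>>O=[S:3]=[O:7].Brc1ccc(/[CH:6]=[CH:2]\[CH:1]=[CH2:5])cc1`. C6 carries the bromophenyl group and is bonded to S3. S3 bears an oxygen outside the ring as well as the ring oxygen O7. C5 is a methylene end bonded to O7, and C1 and C2 share the ring's double bond. The ring holds six atoms: S3, O7, C5, C1, C2 and C6. Two bonds break, C6-S3 and C5-O7. On the right-hand side C2-C1 drops to a single bond, while C6-C2 and C1-C5 each rise to a double bond, and O7-S3 rises to a double bond in the sulfur dioxide.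

The step drawn here, read from left to right, is a retro-hetero-Diels-Alder loss of sulfur dioxide from a sultine to a diene.

From the structures one would expect the aryl group on C6 to help C6-S3 break. The forecaster judged C5-O7 and C6-S3 to be fairly weak bonds. It reasoned that the aryl group should lower the barrier relative to an unsubstituted ring. For the energy of the whole step, the forecaster reasoned that the diene should gain conjugation with the aryl ring. It argued that the cis diene should count against the products, and that dispersion would be lost on fragmentation. The forecaster expected the products to lie above the reactant in electronic energy.

Now let us put numbers on this, one kind of energy at a time. Barriers are counted from the reactant at its lowest located minimum; unless something else is named they are given in electronic energy, in the gas phase, at ωB97M-V/def2-TZVP//B3LYP-D3(BJ)/def2-SVP. This step's numbers are for its endo transition state. The calculation places the saddle point at a 28.7 kcal/mol barrier in electronic energy above the reactant at its lowest located minimum at ωB97M-V/def2-TZVP//B3LYP-D3(BJ)/def2-SVP in the gas phase. The blind forecast of 24.0 kcal/mol for the barrier in electronic energy above the reactant at its lowest located minimum at ωB97M-V/def2-TZVP//B3LYP-D3(BJ)/def2-SVP in the gas phase was 4.7 kcal/mol too low.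

That is the bare electronic energy, and your question about which number to quote starts here. Zero-point energy is the vibrational energy that a molecule keeps even in its lowest vibrational state. Going from electronic energy to electronic energy with zero-point energy at B3LYP-D3(BJ)/def2-SVP in the gas phase lowers the barrier, counted from the reactant at its lowest located minimum, by 1.7 kcal/mol. On the main scale this term leads to a 27.0 kcal/mol barrier in electronic energy with zero-point energy above the reactant at its lowest located minimum at ωB97M-V/def2-TZVP//B3LYP-D3(BJ)/def2-SVP in the gas phase. The next kind of energy is the enthalpy, with a 27.1 kcal/mol barrier in enthalpy above the reactant at its lowest located minimum at ωB97M-V/def2-TZVP//B3LYP-D3(BJ)/def2-SVP in the gas phase. Then comes the free energy, starting with a 27.2 kcal/mol barrier in free energy (harmonic, 1 atm) above the reactant at its lowest located minimum at ωB97M-V/def2-TZVP//B3LYP-D3(BJ)/def2-SVP in the gas phase. A change of standard state gives a 27.2 kcal/mol barrier in free energy (harmonic, 1 M) above the reactant at its lowest located minimum at ωB97M-V/def2-TZVP//B3LYP-D3(BJ)/def2-SVP in the gas phase. Treating the low modes separately gives a 26.9 kcal/mol barrier in free energy (low modes after Grimme, 1 atm) above the reactant at its lowest located minimum at ωB97M-V/def2-TZVP//B3LYP-D3(BJ)/def2-SVP in the gas phase. Its partner at the other standard state is a 26.9 kcal/mol barrier in free energy (low modes after Grimme, 1 M) above the reactant at its lowest located minimum at ωB97M-V/def2-TZVP//B3LYP-D3(BJ)/def2-SVP in the gas phase.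

You should also ask where the count begins. The path has a starting point of its own, the minimum at its reactant end. From there the climb comes to a 28.7 kcal/mol barrier in electronic energy above the minimum at the reactant end of the path at ωB97M-V/def2-TZVP//B3LYP-D3(BJ)/def2-SVP in the gas phase.

Last, let us see where the step leads. The step has a reaction energy of 7.4 kcal/mol in electronic energy between the minima at the two ends of the path at ωB97M-V/def2-TZVP//B3LYP-D3(BJ)/def2-SVP in the gas phase. The path shows a reaction energy of 9.4 kcal/mol in electronic energy between the minima at the two ends of the path at B3LYP-D3(BJ)/def2-SVP in the gas phase. The calculation adds a reaction energy of 8.5 kcal/mol in electronic energy between the separate, relaxed molecules of the two sides at ωB97M-V/def2-TZVP//B3LYP-D3(BJ)/def2-SVP in the gas phase. The blind forecast of 8.0 kcal/mol for the reaction energy in electronic energy between the separate, relaxed molecules of the two sides at ωB97M-V/def2-TZVP//B3LYP-D3(BJ)/def2-SVP in the gas phase was 0.5 kcal/mol too low, which counts as a hit.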